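Start with what is drawn: `C/[CH:2]=[CH:8]/[CH:6]=[CH:5]/Cl.c1cncc(C[CH:1]=[O:9])c1>>C[C@H:2]1[CH:8]=[CH:6][C@@H:5](Cl)[O:9][C@H:1]1Cc1cccnc1`. At one end of the four-carbon chain, C2 carries a methyl group; at the other end, C5 carries the chlorine atom. In the aldehyde, C1 is double-bonded to O9 and carries a methylene group linked to the pyridine ring. Which bonds must form? C2-C1 forms and C5-O9 forms, and a ring of six atoms closes. C8-C6 rises to a double bond, while C2-C8, C6-C5 and C1-O9 each drop to a single bond. The step drawn here, read from left to right, is a hetero-Diels-Alder reaction of a diene with a heterodienophile.

How high should the climb be? The forecaster reasoned that the aldehyde was only weakly activated because its pyridylmethyl group was not conjugated with the carbonyl. The forecaster thought that the chlorine on C5 would help the carbon-oxygen bond develop. It expected the methyl on C2 to hamper the formation of C2-C1. The forecaster assumed that the absence of a Lewis acid would count against the step. And the energy of the whole change? The forecaster reasoned that turning two pi bonds into two sigma bonds would pay off; it thought the gain would be smaller than in an all-carbon case. It expected the substituted termini to temper that gain further.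

Now to the calculation. Unless something else is named, an energy here is an electronic energy at ωB97M-V/def2-TZVP on geometries from B3LYP-D3(BJ)/def2-SVP in the gas phase and a barrier is counted from the separated molecules. For this saddle point the calculation gives a 21.8 kcal/mol barrier above the separated molecules, in electronic energy at ωB97M-V/def2-TZVP//B3LYP-D3(BJ)/def2-SVP in the gas phase. The blind forecast of 27.0 kcal/mol for the barrier in electronic energy above the separated molecules at ωB97M-V/def2-TZVP//B3LYP-D3(BJ)/def2-SVP in the gas phase came out 5.2 kcal/mol too high.

Where else can you start the count? The two partners also form a complex, and from that minimum the step has a 26.6 kcal/mol barrier above the complex of the two partners, in electronic energy at ωB97M-V/def2-TZVP//B3LYP-D3(BJ)/def2-SVP in the gas phase. How far apart do the two zeros lie? Counted from the complex of the two partners the barrier in electronic energy at B3LYP-D3(BJ)/def2-SVP in the gas phase is 7.1 kcal/mol higher than counted from the separated molecules. One caution: in a basis of this size each partner borrows the other's basis functions once the two are close, which lowers the complex and the transition state by a few kcal/mol against the separated molecules (basis-set superposition).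

Now keep the structures and change the method. Keeping the structures of the saddle point and of the minima on both sides as B3LYP-D3(BJ)/def2-SVP gave them, the barrier in electronic energy above the separated molecules in the gas phase is 15.9 kcal/mol at B3LYP-D3(BJ)/def2-SVP, 20.5 kcal/mol at B3LYP-D3(BJ)/def2-TZVP, 18.7 kcal/mol at M06-2X/6-31G(d) and 21.8 kcal/mol at ωB97M-V/def2-TZVP. Take the shifts one at a time. With B3LYP-D3(BJ)/def2-SVP as the reference, B3LYP-D3(BJ)/def2-TZVP//B3LYP-D3(BJ)/def2-SVP gives a barrier, counted from the separated molecules, that is 4.6 kcal/mol higher, in electronic energy in the gas phase. In the same way, with B3LYP-D3(BJ)/def2-SVP as the reference, M06-2X/6-31G(d)//B3LYP-D3(BJ)/def2-SVP gives a barrier, counted from the separated molecules, that is 2.8 kcal/mol higher, in electronic energy in the gas phase.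

Where does the step lead? The step shows a reaction energy that comes to -16.1 kcal/mol between the minima at the two ends of the path, in electronic energy at B3LYP-D3(BJ)/def2-SVP in the gas phase. It also shows a reaction energy that comes to -17.6 kcal/mol between the minima at the two ends of the path, in electronic energy at ωB97M-V/def2-TZVP//B3LYP-D3(BJ)/def2-SVP in the gas phase. Its two sides show a reaction energy that comes to -27.7 kcal/mol between the separate, relaxed molecules of the two sides, in electronic energy at ωB97M-V/def2-TZVP//B3LYP-D3(BJ)/def2-SVP in the gas phase. The blind forecast of -17.0 kcal/mol for the reaction energy in electronic energy between the separate, relaxed molecules of the two sides at ωB97M-V/def2-TZVP//B3LYP-D3(BJ)/def2-SVP in the gas phase came out 10.7 kcal/mol too high.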